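`COC(=O)[c:6]1nc[cH:3][n:2][n:7]1.CC(C)[C:4]#[CH:8]`

Two bonds have to form, C6-C4 and C3-C8, and two have to break, C6-N7 and N2-C3, in `COC(=O)[c:6]1nc[cH:3][n:2][n:7]1.CC(C)[C:4]#[CH:8]>>COC(=O)[c:6]1nc[cH:3][cH:8][c:4]1C(C)C.[N:2]#[N:7]`. Partner A is `COC(=O)[c:6]1nc[cH:3][n:2][n:7]1`, which bears N2, C3, C6 and N7, and partner B is `[CH:8]#[C:4]C(C)C`, which bears C4 and C8. I read partner A first. Its six-membered ring holds three nitrogen atoms, and N2 and N7 sit next to each other. Each breaking bond joins a ring carbon to one of those two nitrogens. C6 and C3 stand across the ring from each other. C6 carries the ester group and C3 carries a hydrogen. Now partner B. C4 and C8 are the two ends of the triple bond. C4 carries the isopropyl group and C8 carries a hydrogen. Both new bonds join a carbon of partner A to a carbon of partner B. N2 and N7 leave as dinitrogen. The product ring holds C6, C4, C8 and C3, with one nitrogen left in it.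

The step drawn here, read from left to right, is a Diels-Alder reaction of a triazine or pyridazine with an alkyne in which dinitrogen leaves in the same kinetic step. From the saddle point the path followed at this level leads down to the aromatic ring and dinitrogen and passes the bicyclic adduct's geometry without stopping at a minimum.

I have questions now. How long are the two new contacts at the saddle point? Have the two breaking bonds stretched yet? Does one new bond run ahead of the other? Which partner gives electrons? What does bending each partner cost? I take them one at a time.

The optimised structure at the saddle point has 2.43 Å for C6-C4 and 2.02 Å for C3-C8 and 1.38 Å for C6-N7 and 1.39 Å for N2-C3 at the transition state. The ring has a C6-N7 distance of 1.34 Å at the reactant end of the path and an N2-C3 distance of 1.33 Å.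

Next I want a scale for progress. The bond orders are of Wiberg's kind, in the IAO basis and the charges are IAO charges. The bond order of C3-C8 at the transition state, 0.43, is larger than that of C6-C4, 0.25. C3-C8 has made 29% of its change in bond order at the transition state, and C6-C4 has made 18% of its change in bond order. C3-C8 is further along than C6-N7 at the transition state. At the transition state, C6-C4, C6-N7 and N2-C3 are about equally far along. On average the four forming and breaking bonds stand at 20% of their change in bond order at the transition state, and this is an early transition state.

What about the sequence along the path? Along the path C3-C8 changes before C6-N7. Along the path C6-N7 and N2-C3 change together. The path runs in two stages through a single transition state, with no minimum between them.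

Now the electrons. Partner B has given up 0.11 e of charge at the transition state, and partner A has taken up 0.11 e of charge at the transition state.

I turn to energies. Read every energy as electronic energy at B3LYP-D3(BJ)/def2-SVP in the gas phase unless the sentence names something else, and every barrier as measured from the complex of the two partners. What does the bending cost? The electronic distortion energy of partner A at B3LYP-D3(BJ)/def2-SVP in the gas phase, 21.6 kcal/mol, is larger than that of partner B, 13.6 kcal/mol. The bent pair has an electronic interaction energy of -19.6 kcal/mol between the two distorted partners at the transition state at B3LYP-D3(BJ)/def2-SVP in the gas phase.

How high is the barrier? The calculation gives a 23.5 kcal/mol barrier in electronic energy above the complex of the two partners at B3LYP-D3(BJ)/def2-SVP in the gas phase. Where does the step end? It ends with a -97.1 kcal/mol reaction energy in electronic energy between the minima at the two ends of the path at B3LYP-D3(BJ)/def2-SVP in the gas phase.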